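Let us start with what is drawn on the board. The azide `C[N:7]=[N+:9]=[N-:4]` carries a methyl group on N7, then comes the central N9, and N4 is the free end. The alkene `CC(=O)O[C:2]1=[CH:8]CCC1` is a ring of five carbons whose double bond C2-C8 bears an acetoxy oxygen on C2 and one hydrogen on C8. In the product `CC(=O)O[C@:2]12CCC[C@H:8]1[N:4]=[N:9][N:7]2C` the N7-C2 bond forms and the N4-C8 bond forms, and C2-C8 and N7-N9 each drop to a single bond. The reacting atoms N7, N9, N4, C8 and C2 make a ring of five atoms at the saddle point.

What would one say with no computer at hand? The forecaster reasoned that the cost should lie in bending the azide and pyramidalizing the two alkene carbons while the new bonds are only partly made. It thought that the oxygen on C2 would push the alkene toward N4 at C8, and it thought that the ester carbonyl would weaken that help. The forecaster pictured the cyclic double bond as cheaper to distort than an open-chain one. For the reaction energy it reasoned that trading two pi bonds for two sigma bonds should release a good deal of energy, and it expected the fusion of two small rings and the new quaternary carbon to take some of that back.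

Now we need a convention: barriers are counted from the separated molecules; unless something else is named they are given in electronic energy, in the gas phase, at ωB97M-V/def2-TZVP//B3LYP-D3(BJ)/def2-SVP. For this saddle point the calculation finds a barrier of 16.8 kcal/mol in electronic energy above the separated molecules at ωB97M-V/def2-TZVP//B3LYP-D3(BJ)/def2-SVP in the gas phase. On the height of the climb, the blind forecast of 19.5 kcal/mol for the barrier in electronic energy above the separated molecules at ωB97M-V/def2-TZVP//B3LYP-D3(BJ)/def2-SVP in the gas phase lies 2.7 kcal/mol over the calculated value. The blind forecast of -30.0 kcal/mol for the reaction energy in electronic energy between the separate, relaxed molecules of the two sides at ωB97M-V/def2-TZVP//B3LYP-D3(BJ)/def2-SVP in the gas phase lies 8.7 kcal/mol over the calculated value.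

We walk through the kinds of energy next. With zero-point energy we get a barrier of 17.9 kcal/mol in electronic energy with zero-point energy above the separated molecules at ωB97M-V/def2-TZVP//B3LYP-D3(BJ)/def2-SVP in the gas phase. The enthalpy version is a barrier of 17.1 kcal/mol in enthalpy above the separated molecules at ωB97M-V/def2-TZVP//B3LYP-D3(BJ)/def2-SVP in the gas phase. Then comes a barrier of 31.8 kcal/mol in free energy (harmonic, 1 atm) above the separated molecules at ωB97M-V/def2-TZVP//B3LYP-D3(BJ)/def2-SVP in the gas phase. The treatment of low modes after Grimme lets each vibration's entropy lie between that of a harmonic oscillator and that of a free rotor, closer to the rotor the softer the vibration, while zero-point energy and enthalpy stay harmonic. Handled that way, the same saddle point has a barrier of 31.6 kcal/mol in free energy (low modes after Grimme, 1 atm) above the separated molecules at ωB97M-V/def2-TZVP//B3LYP-D3(BJ)/def2-SVP in the gas phase. Changing the standard state of the harmonic number leaves us with a barrier of 29.9 kcal/mol in free energy (harmonic, 1 M) above the separated molecules at ωB97M-V/def2-TZVP//B3LYP-D3(BJ)/def2-SVP in the gas phase.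

Last, we keep the geometries and change the level: on the geometries optimised at B3LYP-D3(BJ)/def2-SVP, the saddle point's and those of the minima on both sides, the barrier in electronic energy above the separated molecules in the gas phase comes to 10.5 kcal/mol at B3LYP-D3(BJ)/def2-SVP, 9.8 kcal/mol at B3LYP-D3(BJ)/6-31G(d), 15.2 kcal/mol at M06-2X/6-311+G(d,p), 19.6 kcal/mol at ωB97X-D/def2-TZVP and 16.8 kcal/mol at ωB97M-V/def2-TZVP.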